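What does a single methyl group on the carbon that swaps its partner do to the cost of opening an aminofuran ring?

The two starting materials are `C[c:3]1[o:1][cH:5][cH:6]c1[NH2:9]` and `[NH2:9]c1[cH:6][cH:5][o:1][cH:3]1`. They differ in the group on C3 and in nothing else. In the methyl member the step reads `C[c:3]1c([NH2:9])[cH:6][cH:5][o:1]1>>C[C:3]1=C([CH:6]=[CH:5][O-:1])[NH2+:9]1`, and in the hydrogen member it reads `c1([NH2:9])[cH:3][o:1][cH:5][cH:6]1>>C1([CH:6]=[CH:5][O-:1])=[CH:3][NH2+:9]1`. C3 is a ring carbon bonded to the ring oxygen O1, and the amino nitrogen N9 hangs on the neighbouring ring carbon. In the product drawing the furan is gone. The C3-O1 bond breaks, the C3-N9 bond forms, and a three-membered ring holding a positively charged nitrogen stands at one end of an open chain that finishes in a negatively charged oxygen. The changed group therefore sits directly on the atom that gives up one bond and takes on another.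

How high is the climb in each case, and how much does the methyl group change it? A word on bookkeeping comes in here: energies are given in electronic energy at ωB97M-V/def2-TZVP//B3LYP-D3(BJ)/def2-SVP in the gas phase, unless something else is named, and a barrier is counted from the minimum at the reactant end of the path. At this level of theory, from the hydrogen member to the methyl member the barrier goes down by 2.2 kcal/mol, from 80.2 kcal/mol to 78.0 kcal/mol.

Where does the step end? The calculation finds that the reaction energy between the minima at the two ends of the path at ωB97M-V/def2-TZVP for the hydrogen member, 72.8 kcal/mol, and that for the methyl member, 72.0 kcal/mol, are about the same.

Now the two saddle points, and one more convention: by bond order is meant the Wiberg bond order in the IAO basis, by charge the IAO charge, at B3LYP-D3(BJ)/def2-SVP. On where they lie along the path, the calculation finds that the transition state is late in both members.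

The bond from C3 to oxygen is the one to ask about at the start. How far apart are the two atoms at the top? At this level, C3-O1 at the transition state of the hydrogen member, 2.50 Å, is shorter than that bond at the transition state of the methyl member, 2.61 Å.

Then the bond to nitrogen. The calculation gives that N9-C3 at the transition state of the hydrogen member, 1.89 Å, is shorter than C3-N9 at the transition state of the methyl member, 1.93 Å.

Which of the two bonds at C3 has come further in each member? In the calculation, C3-O1 is further along than C3-N9 at the transition state of the methyl member, and C3-O1 is further along than N9-C3 at the transition state of the hydrogen member.

What charge do the parting atoms carry? For the carbon, this level of theory finds that the charge on C3 at the transition state of the methyl member, 0.03 e, is more positive than that at the transition state of the hydrogen member, -0.16 e. For the oxygen, it finds that the charge on O1 at the transition state of the methyl member, -0.48 e, is more negative than that at the transition state of the hydrogen member, -0.44 e.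

What comes along with the cheaper climb in this pair, looking at the distance from C3 to oxygen?

In this pair the lower barrier in electronic energy above the minimum at the reactant end of the path at ωB97M-V/def2-TZVP//B3LYP-D3(BJ)/def2-SVP in the gas phase goes with the longer C3-O1 distance at the transition state.

Now the charge on the carbon that bears the changed group.

In this pair the lower barrier goes with the more positive charge on C3 at the transition state.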